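What do the drawn structures show? The hydroxy member is `[H]/N=[C:7](\C)[C:2](=O)[NH:4]O` and the formyl member is `[H]/N=[C:7](\C)[C:2](=O)[NH:4]C=O`. In both, the imine carbon C7 bears a methyl group and is bonded to the carbonyl carbon C2. C2 is bonded to the amide nitrogen N4, and N4 bears H4.

Which bonds change? C7-H4 forms, N4-H4 breaks and C2-C7 breaks. The products are the aldimine `[H]/N=C\C` and an isocyanate, `O=C=NO` or `O=C=NC=O`. At the transition state the reacting atoms form a ring of four atoms.

Where does the one change sit? It sits on N4, an atom that gives up its bond to H4. One member has a hydroxy group there, the other a formyl group. Everything on C7 and C2 is the same in both.

What would one expect from the structures alone? The forecaster pictured H4 departing much like a proton. It reasoned that a formyl group on N4 would make the nitrogen-hydrogen bond more acidic, and that negative character building up on N4 could spread over the second carbonyl group. The forecaster thought the acyl isocyanate would be a comfortable conjugated product, so the saddle point should benefit as well. For the hydroxy group the forecaster mistakenly argued that oxygen lone pairs would donate toward N4 and reduce that acidity, when in fact the oxygen's inductive pull makes the nitrogen-hydrogen bond more acidic than in a plain amide. It also thought the hydroxy reactant would be stabilised by an internal contact of its hydroxyl hydrogen with the carbonyl oxygen. The forecaster expected the formyl member to have the lower barrier, by a clear but not wide margin.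

On conventions, the level is B3LYP-D3/TZVP in the gas phase and the energies are given in electronic energy, unless something else is named; a barrier is counted from the reactant as the data set optimised it on its own. The energies are the RGD1 data set's own, at B3LYP-D3/TZVP; the set assigned each saddle point to its reaction with a trained classifier and reports no path followed from any of them at a DFT level; bond orders and charges are ours, at B3LYP-D3(BJ)/def2-SVP on the data set's geometries.

Which member has which barrier? The blind forecast that the formyl member would have the lower barrier does not hold: the barrier in electronic energy at B3LYP-D3/TZVP in the gas phase (above the reactant as the data set optimised it on its own) for the formyl member, 91.5 kcal/mol, is higher than that for the hydroxy member, 81.4 kcal/mol. On the size of the gap, the blind forecast of 3.0 kcal/mol for the gap by which the formyl member would lie below the other, both barriers taken in electronic energy at B3LYP-D3/TZVP in the gas phase (above the reactant as the data set optimised it on its own), came out 13.1 kcal/mol too large. Set side by side, the barrier in electronic energy at B3LYP-D3/TZVP in the gas phase (above the reactant as the data set optimised it on its own) of the formyl member lies 10.1 kcal/mol above that of the hydroxy member.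

What do the product sides say? In the calculation the reaction energy in electronic energy at B3LYP-D3/TZVP in the gas phase (between the molecules of the two sides, each as the data set optimised it on its own) for the formyl member, 24.9 kcal/mol, is lower than that for the hydroxy member, 30.7 kcal/mol.

How far have the bonds come at each saddle point? For what follows, charges are IAO charges and bond orders are Wiberg bond orders in the IAO basis, at B3LYP-D3(BJ)/def2-SVP on the data set's geometries. The varied group stands on N4. The bond to ask about next is N4-H4, and with it the other two: the two members are about the same in the share of its change in bond order that C7-H4 has made, the share of its change in bond order that N4-H4 has made and the share of its change in bond order that C2-C7 has made, all at the transition state. Within one member, N4-H4 and C2-C7 are about equally far along at the transition state of the hydroxy member. As to position, the transition state is central in both members.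

What charges sit on the ring atoms? On the nitrogen that bears the varied group, the charge on N4 at the transition state of the hydroxy member, -0.23 e, is more positive than that at the transition state of the formyl member, -0.42 e. For the hydrogen between N4 and C7, the charge on H4 at the transition state of the formyl member, 0.30 e, is more positive than that at the transition state of the hydroxy member, 0.26 e. The imine carbon carries 0.01 e on C7 at the transition state of the hydroxy member and -0.01 e on C7 at the transition state of the formyl member. For the carbonyl carbon, the charge on C2 at the transition state of the hydroxy member, 0.46 e, is more negative than that at the transition state of the formyl member, 0.50 e.

Does the charge on C2 go along with the barrier here?

In this pair the lower barrier in electronic energy at B3LYP-D3/TZVP in the gas phase goes with the less positive charge on C2 at the transition state.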